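Student: Where along the path does this rearrangement reach its top, and how high is it?

Let us begin with what the drawing shows. The reactant is `c1cncc([C:8]([CH2:1][O:5][CH:3]=[CH2:2])=[CH2:7])c1`. A pyridine ring sits on C8, and C8 carries two further carbons: the methylene C1, which is bonded to the ether oxygen O5, and the terminal methylene C7, to which it is doubly bonded. On the other side of O5 stands a vinyl group, C3 and its terminal partner C2, with only hydrogens on them. The product is `c1cncc([C:8](=[CH2:1])[CH2:7][CH2:2][CH:3]=[O:5])c1`. Comparing the two drawings, C2-C7 forms and O5-C1 breaks. Around these, C3-O5 rises to a double bond and C1-C8 rises to a double bond, whereas C2-C3 drops to a single bond and C8-C7 drops to a single bond. The pyridine ring stays on C8 throughout and is itself unchanged. At the transition state the reacting atoms form a ring of six atoms in a chair shape.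

What would one expect from the structures alone? The forecaster reasoned that the pyridine ring conjugates with the alkene at C8 on both sides of the reaction, so that its influence on the barrier should be slight. It reasoned further that the vinyl ether end carries no helping substituent, so the barrier should be that of an ordinary allyl vinyl ether. The forecaster thought that the ether bond stretches readily while the new carbon-carbon bond is still long, so O5-C1 should change before C2-C7. The forecaster judged that the transition state would be central. With one transition state and no intermediate in view, the path was expected to run in one stage.

Now to the calculation, with two conventions stated once. For the energies, what follows is electronic energy at B3LYP-D3(BJ)/def2-SVP in the gas phase wherever nothing else is named, with each barrier counted from the minimum at the reactant end of the path. For the bonds, bond orders are Wiberg bond orders in the IAO basis.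

Follow the path from the reactant end and watch the two bonds across the ring. Where the bond changes set in, at 2% of the stretch of the path in which the bonds change the electronic energy at B3LYP-D3(BJ)/def2-SVP in the gas phase is 11.4 kcal/mol above the minimum at the reactant end of the path, with C2-C7 at 2.67 Å (bond order 0.05), O5-C1 at 1.47 Å (0.88). Keep your eye on the same two distances as you move on to the top of the profile. There, at 41% of that stretch the energy is 25.1 kcal/mol, with C2-C7 at 2.32 Å (bond order 0.33), O5-C1 at 1.90 Å (0.46). As for your question of where, the transition state lies at 41% of the stretch of the path in which the bonds change. On that location, the blind forecast that the transition state would be central holds: judged by how far the bond changes have come, the transition state is central.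

How high is the top? The path's own level yields a barrier of 25.1 kcal/mol in electronic energy above the minimum at the reactant end of the path at B3LYP-D3(BJ)/def2-SVP in the gas phase. A single-point energy on the same geometries gives a barrier of 29.4 kcal/mol in electronic energy above the minimum at the reactant end of the path at ωB97M-V/def2-TZVP//B3LYP-D3(BJ)/def2-SVP in the gas phase. Set against the first of these figures, the blind forecast of 29.0 kcal/mol for the barrier in electronic energy above the minimum at the reactant end of the path at B3LYP-D3(BJ)/def2-SVP in the gas phase came out 3.9 kcal/mol too high.

Two questions remain, the sequence of the bonds and the shape of the profile. For each bond the calculation marks a midpoint of change: O5-C1 is half changed at 40% of the stretch of the path in which the bonds change, and C2-C7 is half changed at 53% of that stretch. Concerning the sequence, the blind forecast that O5-C1 would change before C2-C7 along the path has the numbers leaning its way: they put O5-C1 ahead, though not by enough on every measure for a firm call. The forecast that the path would run in one stage holds: the path runs in one stage.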